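What could the forecaster see? Only the drawn structures, the list of bonds that change, the method and the medium. It saw no length, no energy, no bond order. I put myself in the same seat and read the drawing.

The reaction is `CCC[NH:5][C:2](=O)[CH3:7]>>CCC[N:5]=[C:2]=O.[CH4:7]`. The reactant is `CCC[NH:5][C:2]([CH3:7])=O`. N5 carries H5 and a propyl chain. C2 carries an oxygen atom and the methyl carbon C7. On the product side I find `CCC[N:5]=[C:2]=O` and `[CH4:7]`. I go through the bonds one at a time. N5-H5 breaks. C2-C7 breaks. C7-H5 forms. The reacting atoms N5, H5, C7 and C2 make a ring of four atoms at the transition state. That is all the drawing tells me.

Now the forecast. The forecaster reasoned that a hydrogen handed over inside a ring of four atoms should be costly, because the hydrogen could not sit on a line between the atom that gives it and the atom that takes it. The forecaster argued that the methyl carbon would do little to hold a partial negative charge. It thought that the departing methyl group would get no help from the carbonyl oxygen. The forecaster held that the reactant should lie low in energy. On all this it expected a very high barrier. The forecaster assumed that the products would lie well above the reactant, so it expected a late transition state. It expected C2-C7 to be stretched well beyond a normal single bond. It expected N5-H5 to be considerably elongated too.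

I turn to the geometry. In the reactant the calculation gives N5-H5 measuring 1.01 Å in the reactant as the data set optimised it and C2-C7 measuring 1.53 Å. The saddle point shows C7-H5 at 1.40 Å and N5-H5 at 1.31 Å and C2-C7 at 2.05 Å at the transition state. On the product side the calculation gives C7-H5 measuring 1.10 Å in the products as the data set optimised them together.

How far has each bond come? I need a definition here: by bond order is meant the Wiberg bond order in the IAO basis, by charge the IAO charge, at B3LYP-D3(BJ)/def2-SVP on the data set's geometries. The calculation gives a bond order of 0.36 for C7-H5 at the transition state, next to a bond order of 0.39 for N5-H5 and a bond order of 0.39 for C2-C7. For the fourth bond it gives a bond order of 1.52 for N5-C2. On the share of each change: C2-C7 has made 60% of its change in bond order, and N5-H5 has made 57% of its change in bond order. For the new bond, C7-H5 has made 37% of its change in bond order. As an average, the three forming and breaking bonds have made 51% of their change in bond order on average. The calculation also gives a synchronicity of 0.86 at the transition state.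

What about the methyl carbon and its charge? In the reactant the calculation gives C7 with a charge of -0.44 e in the reactant as the data set optimised it. At the saddle point it gives C7 with a charge of -0.64 e at the transition state.

Now I need energies, and a convention for them: what follows is electronic energy at B97-D3/def2-mSVP in the gas phase wherever nothing else is named, with each barrier counted from the reactant as the data set optimised it. The energies at B97-D3/def2-mSVP are those of the data set of Grambow, Pattanaik and Green; the set checked that the motion of the imaginary mode fits the bonds that change and reports no path followed down from the saddle point; bond orders, charges and any energy named at B3LYP-D3(BJ)/def2-SVP are ours, on the data set's geometries. For the forward direction the calculation gives a barrier of 77.5 kcal/mol in electronic energy at B97-D3/def2-mSVP in the gas phase (above the reactant as the data set optimised it). Between the two sides it gives a reaction energy of 6.4 kcal/mol in electronic energy at B97-D3/def2-mSVP in the gas phase (between the two sides as the data set optimised them). For the way back it gives a reverse barrier of 71.1 kcal/mol in electronic energy at B97-D3/def2-mSVP in the gas phase (above the products as the data set optimised them together, as one complex).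

I take the guesses in turn. On the height: the blind forecast of 84.0 kcal/mol for the barrier in electronic energy at B97-D3/def2-mSVP in the gas phase (above the reactant as the data set optimised it) came out 6.5 kcal/mol too high. On the nitrogen-hydrogen distance: the blind forecast of 1.35 Å for N5-H5 at the transition state came out 0.04 Å too long, which counts as a hit. On the carbon-carbon distance: the forecast of 2.15 Å for C2-C7 came out 0.10 Å too long, which counts as a hit. On the position of the saddle point: the blind forecast that the transition state would be late does not hold: the transition state is central.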